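Student: Which bonds change in `C[C@:1]1(C(F)F)[CH2:9][C:5](=O)[O:8]1>>C[C:1](C(F)F)=[CH2:9].O=[C:5]=[O:8]`, and what is each molecule on the two sides?

Tutor: Two bonds have to break, C9-C5 and C1-O8, and two others have to rise to double bonds, C9-C1 and O8-C5. As drawn, from left to right, this step is a loss of carbon dioxide from a beta-lactone ([2+2] cycloreversion to an alkene). Take the left side atom by atom. The reactant is the beta-lactone, with one four-membered ring. Its ring atoms run C1, C9, C5, O8 and back to C1. C1 is a stereocentre and carries a methyl group and a difluoromethyl group. C9 is a methylene carbon. C5 carries a carbonyl oxygen as well as O8. The right side holds two molecules. C1 and C9 are the two alkene carbons of the first, and C1 has no stereo mark there. C5 and O8 belong to the second, carbon dioxide, with C5 as its central carbon and O8 as one of its two oxygens.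

Reaction energies are differences between the separate, relaxed molecules of the two sides; one set of geometries, optimised at B3LYP-D3(BJ)/def2-SVP, serves both levels; the energies are electronic, in the gas phase. At B3LYP/def2-SVP this step's reaction energy is -11.3 kcal/mol; at B3LYP-D3(BJ)/def2-SVP it is -7.5 kcal/mol, a shift of +3.8 kcal/mol. Within the class, over 172 counted steps, the median shift is +4.2 kcal/mol and eight of ten fall between +3.4 kcal/mol and +4.8 kcal/mol; this step is among those counted and lies inside that span. As to a further step of the class, its reaction energy at B3LYP/def2-SVP plus 4.2 kcal/mol stands for the one at B3LYP-D3(BJ)/def2-SVP; 0.8 kcal/mol is the margin, as far as that span reaches from the median; that margin is on the change of level alone. For this step the rule yields -11.3 kcal/mol plus 4.2 kcal/mol, that is -7.1 kcal/mol, against -7.5 kcal/mol at B3LYP-D3(BJ)/def2-SVP; the difference, 0.4 kcal/mol, is inside the margin.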